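Start with what you can read off the drawing, the groups on and next to the reacting atoms: `O=C(C(F)(F)F)[C:1]([CH:2]=[C:9]=[O:7])=[O:10].[CH2:3]=[O:6]>>O=C(C(F)(F)F)[C:1]1=[CH:2][C:9](=[O:7])[O:6][CH2:3][O:10]1`. As drawn, from left to right, this step is a [4+2] cycloaddition of an alpha-oxoketene with a carbonyl compound to a 1,3-dioxin-4-one. What is the molecule on the left? C9 is its ketene carbon, double-bonded to O7 and to C2. C2 carries one hydrogen and joins C1, a ketone carbon with its oxygen O10. C1 also bears another carbonyl group, and that group ends in a trifluoromethyl group. And its partner? That is formaldehyde, with C3 as a methylene end and O6 as its oxygen. Which bonds are new on the product side? There are two: O10-C3 and C9-O6. Which are gone? None outright, as drawn. O10-C1 drops to a single bond, C2-C9 drops to a single bond, and C3-O6 drops to a single bond. C1-C2 rises to a double bond. What do you have on the right? You have one molecule with a six-membered ring. Its methylene C3 stands between the ring oxygens O6 and O10. C9 is a ring carbonyl carbon with O7 outside the ring, and the carbonyl group with the trifluoromethyl group hangs on C1. The geometries come from B3LYP-D3(BJ)/def2-SVP and stay the same at both levels; all energies are electronic energies in the gas phase; a reaction energy is the difference between the separate, relaxed molecules of the two sides. This step's reaction energy reads -29.8 kcal/mol at B3LYP/def2-SVP and -33.4 kcal/mol at B3LYP-D3(BJ)/def2-SVP; that is a shift of -3.6 kcal/mol. For this class (473 counted steps), the median shift is -6.1 kcal/mol, with eight of ten between -7.6 kcal/mol and -4.3 kcal/mol; this step, one of those counted, lies over that span. For a further step in this class, the class's rule gives its reaction energy at B3LYP-D3(BJ)/def2-SVP as the one at B3LYP/def2-SVP less 6.1 kcal/mol, with a margin of 1.8 kcal/mol, as far as that span reaches from the median; the margin tells how well the one level can stand in for the other in this class, not how accurate either is. On this step: -29.8 kcal/mol less 6.1 kcal/mol gives -35.9 kcal/mol; the value computed at B3LYP-D3(BJ)/def2-SVP is -33.4 kcal/mol; 2.5 kcal/mol apart, outside the margin.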